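Look at the reaction as drawn, class: `[CH3:2][OH:1].FC(F)[C:3](C(F)(F)F)=[O:6]>>[CH2:2]=[O:1].FC(F)[C@@H:3](C(F)(F)F)[OH:6]`. On the left you have `[CH3:2][OH:1]`, with H2 on C2 and H1 on O1, and the ketone `[O:6]=[C:3](C(F)F)C(F)(F)F`. What sits on the carbonyl carbon C3? A trifluoromethyl group and a difluoromethyl group. Now swap one group: the ketone becomes `[O:6]=[C:3](c1ccccc1Cl)C(F)(F)F`, where a 2-chlorophenyl group stands on C3 beside the same trifluoromethyl group. The change sits directly on C3, an atom that gains a bond. Read the bonds off the drawing: H2-C3 forms, H1-O6 forms, H2-C2 breaks and O1-H1 breaks. C2-O1 rises to a double bond, and C3-O6 drops to a single bond.

What might one expect from these structures? The forecaster reasoned that the barrier would depend on how electrophilic C3 is and on how well its substituents stabilize incoming negative charge. It reasoned that the difluoromethyl group would pull electron density off the carbonyl and leave C3 more electrophilic. The forecaster expected the aromatic ring to donate into the carbonyl and stabilize the starting ketone, and it expected that conjugation to be sacrificed as C3 pyramidalizes. The forecaster thought the ortho chlorine would hinder the approach of the alcohol. The forecaster concluded that the difluoromethyl ketone would have the lower barrier, and it also put a figure on the gap.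

Energies are given in electronic energy at ωB97M-V/def2-TZVP//B3LYP-D3(BJ)/def2-SVP in the gas phase, unless something else is named, and a barrier is counted from the separated molecules. The blind forecast that the difluoromethyl member would have the lower barrier holds: the barrier in electronic energy above the separated molecules at ωB97M-V/def2-TZVP//B3LYP-D3(BJ)/def2-SVP in the gas phase for the 2-chlorophenyl member, 25.9 kcal/mol, is higher than that for the difluoromethyl member, 23.5 kcal/mol. On the margin, the blind forecast of 4.0 kcal/mol for the gap by which the difluoromethyl member would lie below the other, both barriers taken in electronic energy above the separated molecules at ωB97M-V/def2-TZVP//B3LYP-D3(BJ)/def2-SVP in the gas phase, came out 1.6 kcal/mol too large, which counts as a hit. From one member to the other, the barrier in electronic energy above the separated molecules at ωB97M-V/def2-TZVP//B3LYP-D3(BJ)/def2-SVP in the gas phase of the 2-chlorophenyl member lies 2.4 kcal/mol above that of the difluoromethyl member.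

Now look at each transition state. The bond orders are of Wiberg's kind, in the IAO basis, at B3LYP-D3(BJ)/def2-SVP. The group was changed on C3, and H2 is the atom arriving there. Where does H2 stand between C2 and C3? At the transition state of the difluoromethyl member, H2-C2 and H2-C3 are about equally far along, and H2-C2 and H2-C3 are about equally far along at the transition state of the 2-chlorophenyl member. And H1, on its way from O1 to O6? At the transition state of the 2-chlorophenyl member, H1-O6 and O1-H1 are about equally far along, and H1-O6 and O1-H1 are about equally far along at the transition state of the difluoromethyl member. Set the two transfers against each other: H2-C3 and H1-O6 are about equally far along at the transition state of the difluoromethyl member. Where on the path does the saddle point lie? The transition state is central in both members. Now put the two structures side by side: the two members are about the same in the H2-C3 distance, the H1-O6 distance, the H2-C2 distance, the O1-H1 distance, the mean share of their change in bond order that the four forming and breaking bonds have made and the synchronicity, all at the transition state.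

Where does the step end? The reaction energy in electronic energy between the separate, relaxed molecules of the two sides at ωB97M-V/def2-TZVP//B3LYP-D3(BJ)/def2-SVP in the gas phase for the difluoromethyl member, -7.3 kcal/mol, is lower than that for the 2-chlorophenyl member, -3.9 kcal/mol. Finally, take the same pair of barriers at the level of the geometries: the barrier in electronic energy above the separated molecules at B3LYP-D3(BJ)/def2-SVP in the gas phase for the 2-chlorophenyl member, 16.4 kcal/mol, is higher than that for the difluoromethyl member, 13.4 kcal/mol.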